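`CS[CH:6]=[C:3]=O.CC(C)[CH:9]=[O:2]>>CS[C@H:6]1[C:3](=O)[O:2][C@H:9]1C(C)C`

`O=[C:3]=[CH:6]F.CC(C)[CH:9]=[O:2]>>CC(C)[C@H:9]1[C@@H:6](F)[C:3](=O)[O:2]1`

Each of the two reactions drawn here, read from left to right, is a [2+2] cycloaddition of a ketene with a carbonyl compound to a beta-lactone.

One group separates the two structures: the substituent on C6 is methylthio in the methylthio member and fluoro in the fluoro member. Each ketene has C3 doubly bonded to C6 and to its own oxygen, and C6 carries one hydrogen and the varied group. In the methylthio member, sulfur joins C6 to a methyl group; in the fluoro member, fluorine stands directly on C6. The partner in both members is the same aldehyde, isobutyraldehyde: C9 is its carbonyl carbon, doubly bonded to O2, and it carries one hydrogen and an isopropyl group. In both members a new bond forms between C6 and C9, and a new bond forms between C3 and O2. No bond is drawn as breaking outright. C6-C3 drops to a single bond, and C9-O2 drops to a single bond. The varied group stands directly on a reacting carbon, C6, and stays there in the product. Each product is a beta-lactone with a four-membered ring. Its ring atoms are C6, C3, O2 and C9. C3 keeps its exocyclic oxygen as the lactone carbonyl, C9 bears the isopropyl group, and C6 bears methylthio or fluoro.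

The barriers are given in electronic energy, in the gas phase; two barriers that lie 1.0 kcal/mol or less apart count as too close to call; either member's barrier starts from the separated molecules; each structure is the one optimised at B3LYP-D3(BJ)/def2-SVP, whatever the level of its energy.

The methylthio member's barrier stands at 17.0 kcal/mol and the fluoro member's at 12.6 kcal/mol at B3LYP-D3(BJ)/def2-SVP: the two lie 4.4 kcal/mol apart, and the fluoro member has the lower barrier.

The methylthio member comes to a barrier of 22.5 kcal/mol at ωB97M-V/def2-TZVP, the fluoro member to one of 18.4 kcal/mol; the gap is 4.1 kcal/mol, and the lower barrier is the fluoro member's.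

From B3LYP-D3(BJ)/def2-SVP to ωB97M-V/def2-TZVP the methylthio member's barrier moves by +5.5 kcal/mol and the fluoro member's by +5.8 kcal/mol; with its sign, as the fluoro member's barrier less the methylthio member's, the gap reads -4.4 kcal/mol and then -4.1 kcal/mol: a move of 0.3 kcal/mol.

Over 461 counted pairs, made of 357 reactions of this class, a single barrier moves by a median of 4.7 kcal/mol, the gap of a pair by a median of 0.7 kcal/mol, signs left aside; eight of ten gaps stay within 1.5 kcal/mol; the order that is called at B3LYP-D3(BJ)/def2-SVP, in 338 pairs, stands at ωB97M-V/def2-TZVP in 306, is turned round in 4 and is too close to call in 28; this pair is one of those counted.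

Should a further pair of this class come up, what the gap is at B3LYP-D3(BJ)/def2-SVP serves as the estimate at ωB97M-V/def2-TZVP, and eight of ten stay within 1.5 kcal/mol of that; against a gap's 0.7 kcal/mol, a barrier's own median move is 4.7 kcal/mol: twice as much or more; how true either level is lies outside these numbers.

Worked on this pair: a move of 0.3 kcal/mol, within the allowance of 1.5 kcal/mol; the fluoro member has the lower barrier at B3LYP-D3(BJ)/def2-SVP and at ωB97M-V/def2-TZVP alike: the order holds.

How often such an estimate holds was counted on some computed cases of the class; for further cases it may hold less often.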